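`COC(=O)[C:2](C)=[N+:7]=[N-:3].C[C:1]#[C:4]c1ccco1`

Five atoms make up the ring in which the bonds change: C2, N7 and N3 from the diazo ester, C1 and C4 from the alkyne. The reaction as drawn is `COC(=O)[C:2](C)=[N+:7]=[N-:3].C[C:1]#[C:4]c1ccco1>>COC(=O)[C@@:2]1(C)[N:7]=[N:3][C:1](C)=[C:4]1c1ccco1`. As drawn, from left to right, this step is a 1,3-dipolar cycloaddition of a diazo compound to an alkyne.

Read the left side first. C2 carries a methyl group and the ester group and is joined to N7, with N3 at the end of the chain. N7 has a formal plus charge and N3 a formal minus charge; on the right both are neutral. The alkyne has a methyl group on C1 and a furan ring on C4. On the right the two molecules have closed into one ring. C2-C4 forms and N3-C1 forms, so C2 ends up with four single bonds, to the methyl group, the ester group, N7 and C4. C2-N7 drops to a single bond. The triple bond C4-C1 ends as a double bond inside the ring, with the methyl group on C1 and the furan ring on C4.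

What I want from the calculation is plain: how high the climb goes and where its top sits. A word on how the numbers are counted: unless something else is named, an energy here is an electronic energy at B3LYP-D3(BJ)/def2-SVP in the gas phase and a barrier is counted from the complex of the two partners. As for the bonds, by bond order is meant the Wiberg bond order in the IAO basis, by charge the IAO charge.

How far apart do C2 and C4 stand on the way up, and N3 and C1? In the calculation, 24% into the stretch of the path in which the bonds change, the electronic energy at B3LYP-D3(BJ)/def2-SVP in the gas phase stands at 22.8 kcal/mol above the complex of the two partners; C2-C4 is 2.42 Å long (bond order 0.17), N3-C1 is 2.24 Å long (0.22).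

Where does the transition state lie? On the computed path, the transition state lies at 33% of the stretch of the path in which the bonds change. The ester group there is s-trans: the oxygen of its carbonyl group lies on the side of its bond to C2 away from the double bond C2-N7.

How high is that top? The computed climb is a 24.1 kcal/mol barrier at B3LYP-D3(BJ)/def2-SVP in the gas phase, in electronic energy, above the complex of the two partners. Beside it stands a 25.1 kcal/mol barrier at ωB97M-V/def2-TZVP//B3LYP-D3(BJ)/def2-SVP in the gas phase, in electronic energy, above the complex of the two partners.

Is this transition state early or late? Early or late is judged here by the bond orders: on average the two forming bonds have come 28% of their way at the transition state (early under 40%, late over 60%), which makes it early; the place on the way, in per cent of the stretch, is a second measure. Along the path the bonds change in one stage.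

On the other side of the top, the bonds to look at are again C2-C4 and N3-C1. Along the computed path, 99% into the stretch of the path in which the bonds change, the electronic energy at B3LYP-D3(BJ)/def2-SVP in the gas phase stands at 24.7 kcal/mol below the complex of the two partners; C2-C4 is 1.56 Å long (bond order 0.94), N3-C1 is 1.46 Å long (1.05).

The path goes on beyond the point at 99% of that stretch: the energy there is still 15.1 kcal/mol above the minimum at the product end of the path. For the whole step the calculation gives a reaction energy of -39.8 kcal/mol at B3LYP-D3(BJ)/def2-SVP in the gas phase, in electronic energy, between the minima at the two ends of the path.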